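The hydroxymethyl member: `CC[C:5](C(=O)OC)=[N+:9]=[N-:6].OC[C:8]#[CH:2]>>CC[C@:5]1(C(=O)OC)[N:9]=[N:6][C:8](CO)=[CH:2]1`

The methyl member: `CC[C:5](C(=O)OC)=[N+:9]=[N-:6].C[C:8]#[CH:2]>>CC[C@:5]1(C(=O)OC)[N:9]=[N:6][C:8](C)=[CH:2]1`

Each of the two reactions drawn here, read from left to right, is a 1,3-dipolar cycloaddition of a diazo compound to an alkyne.

Same in both: the diazo ester. Its C5 carries an ethyl group and a methyl ester group and is double-bonded to N9, which carries the formal plus charge. N9 is double-bonded in turn to the end nitrogen N6, which carries the formal minus charge. The alkyne end is also the same in both: C2 carries one hydrogen and is triple-bonded to C8.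

For the hydroxymethyl member and the methyl member alike, two bonds form: C5-C2 and N6-C8. Neither reaction breaks a bond outright. C5-N9 drops to a single bond, and C2-C8 drops from a triple to a double bond.

The one change is the group on C8: a hydroxymethyl group in the hydroxymethyl member, a methyl group in the methyl member. C8 is one end of the new bond N6-C8, so the varied group sits directly on a reacting atom.

Each product is a neutral ring of five atoms, in the order C5, N9, N6, C8, C2. N9 and N6 are double-bonded there, C2 still has its hydrogen, and C5 is a ring carbon with four single bonds, holding the ethyl and ester groups.

The barriers are given in electronic energy, in the gas phase; which barrier is the lower is said only for gaps over 1.0 kcal/mol; for either member a barrier is the height above the separated molecules; no structure is optimised anew for either level: the geometries are those of B3LYP-D3(BJ)/def2-SVP.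

At B3LYP-D3(BJ)/def2-SVP, the hydroxymethyl member has a barrier of 11.2 kcal/mol and the methyl member one of 14.5 kcal/mol; the hydroxymethyl member's is the lower by 3.3 kcal/mol.

At ωB97M-V/def2-TZVP one finds a barrier of 15.5 kcal/mol for the hydroxymethyl member and of 18.1 kcal/mol for the methyl member: the two lie 2.6 kcal/mol apart, and the hydroxymethyl member has the lower barrier.

The hydroxymethyl member's barrier moves by +4.3 kcal/mol from B3LYP-D3(BJ)/def2-SVP to ωB97M-V/def2-TZVP, the methyl member's by +3.6 kcal/mol; the methyl member's barrier less the hydroxymethyl member's makes a gap of +3.3 kcal/mol before the change and of +2.6 kcal/mol after, a move of 0.7 kcal/mol.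

Taking the counted pairs of the class together, 407 pairs of 380 reactions, the sizes of the moves have these medians: 3.6 kcal/mol for a barrier, 0.4 kcal/mol for a gap; for eight of ten gaps the move is 1.1 kcal/mol or less; where the gap is called at B3LYP-D3(BJ)/def2-SVP, in 282 pairs, the order holds at ωB97M-V/def2-TZVP in 258, turns in 5 and is too close to call in 19; the count takes in this pair too.

Where a further pair of the class comes in, take the gap at B3LYP-D3(BJ)/def2-SVP as the estimate of the gap at ωB97M-V/def2-TZVP, usually to within 1.1 kcal/mol; the barriers themselves move at least twice as far: 3.6 kcal/mol in the median against 0.4 kcal/mol; the 1.1 kcal/mol comes from the spread of the gaps' moves and says nothing of the error of either level.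

The gap of this pair moves by 0.7 kcal/mol, which lies within the 1.1 kcal/mol that covers eight cases of ten; and the order stands: the lower barrier is the hydroxymethyl member's at B3LYP-D3(BJ)/def2-SVP and at ωB97M-V/def2-TZVP.

How often such an estimate holds was counted on some computed cases of the class; for further cases it may hold less often.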